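`C[N-:1][N+:5]#[C:3]C(F)(F)F.C[C:9](C1CC1)=[CH2:6]`

Five atoms make up the ring in which the bonds change: N1, N5, C3, C9 and C6. Drawn out, the reaction is `C[N-:1][N+:5]#[C:3]C(F)(F)F.C[C:9](C1CC1)=[CH2:6]>>C[N:1]1[N:5]=[C:3](C(F)(F)F)[C@@:9](C)(C2CC2)[CH2:6]1`. The step drawn here, read from left to right, is a 1,3-dipolar cycloaddition of a nitrile imine to an alkene.

The left-hand partner is `C[N-:1][N+:5]#[C:3]C(F)(F)F`. In it, N1 carries a methyl group and a formal negative charge, and N5 carries a formal positive charge. N5 is joined to N1 by a single bond and to C3 by a triple bond, and C3 bears the trifluoromethyl group. The other partner is the alkene `[CH2:6]=[C:9](C)C1CC1`. C9 carries a methyl group and a cyclopropyl ring, and C6 is the methylene end of the double bond between them.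

Two bonds form: C3-C9 and N1-C6. C9-C6 drops to a single bond. C3-N5 is drawn triple on the left and double on the right. The right-hand side is `C[N:1]1[CH2:6][C@:9](C)(C2CC2)[C:3](C(F)(F)F)=[N:5]1`, in which the ring runs from N1 through N5, C3, C9 and C6 back to N1. C3 keeps the trifluoromethyl group. C9 keeps its methyl group and cyclopropyl ring, and with C3 and C6 it has four carbon neighbours, which makes it a stereocentre.

The path comes next. Unless the sentence names something else, read every energy as electronic energy at B3LYP-D3(BJ)/def2-SVP in the gas phase and every barrier as measured from the complex of the two partners. The charges are IAO charges and the bond orders are of Wiberg's kind, in the IAO basis. Along the path the bonds change in one stage. The atoms to look at are the two pairs C3 with C9 and N1 with C6: at 1% of the stretch of the path in which the bonds change, the electronic energy at B3LYP-D3(BJ)/def2-SVP in the gas phase is 6.0 kcal/mol above the complex of the two partners, with C3-C9 at 2.67 Å (bond order 0.05), N1-C6 at 2.73 Å (0.05).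

How high does the transition state stand? The calculation finds a 9.7 kcal/mol barrier at B3LYP-D3(BJ)/def2-SVP in the gas phase, in electronic energy, above the complex of the two partners. Beside it stands a 12.8 kcal/mol barrier at ωB97M-V/def2-TZVP//B3LYP-D3(BJ)/def2-SVP in the gas phase, in electronic energy, above the complex of the two partners.

Where on the path does that transition state lie? The transition state comes at 32% of the stretch of the path in which the bonds change.

How far have the two forming bonds come there? Early or late is judged here by the bond orders: on average the two forming bonds have come 23% of their way at the transition state (early under 40%, late over 60%), which makes it early; the place on the way, in per cent of the stretch, is a second measure.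

Back at C3-C9 and N1-C6, at 32% of the stretch of the path in which the bonds change, the electronic energy at B3LYP-D3(BJ)/def2-SVP in the gas phase is 9.7 kcal/mol above the complex of the two partners, with C3-C9 at 2.34 Å (bond order 0.24), N1-C6 at 2.42 Å (0.22).

The point at 32% of that stretch is not the path's end: its energy stands 71.2 kcal/mol above the minimum at the product end of the path. The whole step has a -61.5 kcal/mol reaction energy at B3LYP-D3(BJ)/def2-SVP in the gas phase, in electronic energy, between the minima at the two ends of the path.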